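The groups around the reacting atoms can be read straight off the drawn reaction, `Fc1ccc([N:4]=[N+:8]=[N-:5])cc1.NC(=O)[CH:2]=[CH2:6]>>NC(=O)[C@H:2]1[N:5]=[N:8][N:4](c2ccc(F)cc2)[CH2:6]1`. The first reactant is an aryl azide: N4 carries a benzene ring, and a fluorine atom stands on the ring carbon para to the one bearing N4. N4 is joined to N8, and N8 to N5, the end of the chain of three nitrogens. As drawn, N8 bears a formal positive charge, N5 a formal negative charge, and N4 none. The other reactant holds a carbon-carbon double bond, C6-C2, with two unlike ends. C2 carries one hydrogen and the carboxamide group, whose carbonyl carbon is bonded directly to it, while C6 is a methylene end with two hydrogens.

The two sides of the arrow fix the connectivity. In the product, N4 is bonded to C6 and N5 is bonded to C2. The nitrogen with the fluorophenyl group therefore ends up next to the methylene carbon, and the carbon with the carboxamide group next to the terminal nitrogen of the azide. The drawn product, `NC(=O)[C@@H:2]1[CH2:6][N:4](c2ccc(F)cc2)[N:8]=[N:5]1`, is a closed ring that runs from C2 through N5, N8, N4 and C6 and back to C2. C2 now has four different groups on it: hydrogen, the carboxamide carbon, N5 and C6. Every atom of both reactants reappears in this one molecule, and the formal charges of the azide are gone. N5-N8 is drawn double on both sides of the arrow, whereas N4-N8 is drawn double only in the azide. At the saddle point of this step, the carboxamide's carbonyl group is s-cis to the reacting C6-C2 double bond, and the reacting atoms there form a ring of five atoms. How high does this saddle point lie?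

No structure was relaxed in a solvent: each number there rests on single points at the gas-phase geometries and is set against the gas phase; energies are electronic, at B3LYP-D3(BJ)/def2-SVP, the barrier counted from the complex of the two partners; 0.5 kcal/mol or less counts as about the same. For this addition to the azide, the calculation finds a barrier of 18.5 kcal/mol in the gas phase. The conductor-like model lowers the barrier by 0.8 kcal/mol in acetonitrile and lowers it by 0.4 kcal/mol in toluene: the second counts as about the same as in the gas phase. SMD lowers the barrier by 1.6 kcal/mol in acetonitrile and lowers it by 1.4 kcal/mol in toluene. The two continuum models part most for toluene: SMD gives a barrier 1.0 kcal/mol lower than the conductor-like model. The charges are IAO charges. The labelled atoms are the azide nitrogens N4, N8 and N5 and the double-bond carbons C2 and C6; at them N4-C6 and N5-C2 form, while N4-N8 and C6-C2 drop to single bonds. Signs aside, the labelled atoms bear 0.27 e less charge at the transition state than at the reactant end of the path. Take 100 steps computed alike whose labelled atoms bear over 0.10 e less charge, signs aside, at the transition state: acetonitrile in the conductor-like model lowers the barrier in 31 of them, leaves it about the same in 36 and raises it in 33; this step is among the 31 with the lower barrier; in SMD acetonitrile lowers this step's barrier.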